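A: Take `CC[C:9]1=[CH:5][C@@:6](C)([C:2](C)=O)[CH:1]=[CH:8]1`. C6 carries a methyl group and an acetyl group whose carbonyl carbon is C2. C6 is bonded to C5, which bears one hydrogen and is double-bonded to C9, the ring carbon with the ethyl group. On its other side, C6 is bonded to C1.

B: And what happens to those groups?

A: Here is the step as drawn: `CC[C:9]1=[CH:5][C@@:6](C)([C:2](C)=O)[CH:1]=[CH:8]1>>CC[C:9]1=[CH:8][CH:1]=[C:6](C)[C@@H:5]1[C:2](C)=O`. C2-C6 breaks and C2-C5 forms. In the ring, C6-C1 rises to a double bond, C9-C8 rises to a double bond, C5-C9 drops to a single bond and C8-C1 drops to a single bond.

B: Does C6 keep its methyl group?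

A: Yes, and C5 keeps its hydrogen, so C5 ends up with the hydrogen and the acetyl group. The ethyl group stays on C9.

The step drawn here, read from left to right, is a [1,5]-sigmatropic shift of an acyl group around a cyclopentadiene ring.

B: Where do the structures come from?

A: The saddle point and the minima on both sides were optimised at B3LYP-D3(BJ)/def2-SVP in gas phase. Every other level here is a single point on those geometries.

B: Two questions, then. How high is the barrier for moving the acetyl group, and how far does that number differ from level to level? Start with the differences. What does the dispersion term do?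

A: What follows is electronic energy at B3LYP-D3(BJ)/def2-SVP in the gas phase, with each barrier counted from the reactant at its lowest located minimum, wherever nothing else is named. At B3LYP-D3(BJ)/def2-SVP, in electronic energy, the D3(BJ) dispersion term moves the barrier, counted from the reactant at its lowest located minimum, by 0.2 kcal/mol: the two values count as about the same.

B: And with the basis set changed?

A: From B3LYP-D3(BJ)/def2-SVP to B3LYP-D3(BJ)/def2-TZVP//B3LYP-D3(BJ)/def2-SVP the barrier, counted from the reactant at its lowest located minimum, moves by 0.7 kcal/mol: the two values count as about the same; both barriers are in electronic energy in the gas phase.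

B: Now the two remaining levels.

A: From B3LYP-D3(BJ)/def2-SVP to PBE0-D3(BJ)/def2-TZVP//B3LYP-D3(BJ)/def2-SVP the barrier, counted from the reactant at its lowest located minimum, falls by 1.1 kcal/mol; both barriers are in electronic energy in the gas phase. Next, from B3LYP-D3(BJ)/def2-SVP to ωB97M-V/def2-TZVP//B3LYP-D3(BJ)/def2-SVP the barrier, counted from the reactant at its lowest located minimum, rises by 3.2 kcal/mol; both barriers are in electronic energy in the gas phase.

B: What are the barriers themselves?

A: Keeping the structures of the saddle point and of the minima on both sides as B3LYP-D3(BJ)/def2-SVP gave them, the barrier in electronic energy above the reactant at its lowest located minimum in the gas phase is 19.6 kcal/mol at B3LYP-D3(BJ)/def2-SVP, 19.8 kcal/mol at B3LYP/def2-SVP, 20.3 kcal/mol at B3LYP-D3(BJ)/def2-TZVP, 18.5 kcal/mol at PBE0-D3(BJ)/def2-TZVP and 22.8 kcal/mol at ωB97M-V/def2-TZVP.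

B: Now the reaction energies, taking the levels in the same order.

A: The step from `CCC1=C[C@@](C)(C(C)=O)C=C1` to `CCC1=CC=C(C)[C@@H]1C(C)=O` carries a reaction energy of -3.6 kcal/mol at B3LYP-D3(BJ)/def2-SVP in the gas phase, in electronic energy, between the reactant and the product, each at its lowest located minimum. Next stands a reaction energy of -3.3 kcal/mol at B3LYP/def2-SVP//B3LYP-D3(BJ)/def2-SVP in the gas phase, in electronic energy, between the reactant and the product, each at its lowest located minimum. Then comes a reaction energy of -3.1 kcal/mol at B3LYP-D3(BJ)/def2-TZVP//B3LYP-D3(BJ)/def2-SVP in the gas phase, in electronic energy, between the reactant and the product, each at its lowest located minimum. After that comes a reaction energy of -3.2 kcal/mol at PBE0-D3(BJ)/def2-TZVP//B3LYP-D3(BJ)/def2-SVP in the gas phase, in electronic energy, between the reactant and the product, each at its lowest located minimum. The series ends with a reaction energy of -2.4 kcal/mol at ωB97M-V/def2-TZVP//B3LYP-D3(BJ)/def2-SVP in the gas phase, in electronic energy, between the reactant and the product, each at its lowest located minimum.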